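`C=C/[CH:3]=[C:8](OC(C)C)\[CH:9]=[CH:6]/[CH3:5]>>C=C[CH2:3]/[C:8](OC(C)C)=[CH:9]\[CH:6]=[CH2:5]`

`C=C/[CH:3]=[C:8](CC)\[CH:9]=[CH:6]/[CH3:5]>>C=C[CH2:3]/[C:8](CC)=[CH:9]\[CH:6]=[CH2:5]`

The two reactions shown share their class: either one, taken from left to right as drawn, is a [1,5]-sigmatropic hydrogen shift.

Both reactions share one chain of carbon atoms, with the labels C3, C8, C9, C6 and C5 in that sequence and a vinyl group on C3. On the left-hand side of the isopropoxy member and of the ethyl member stands an open-chain triene: the vinyl double bond, a double bond between C3 and C8, a double bond between C9 and C6, and a methyl group at the chain end, whose carbon C5 carries H5. On the right-hand side stands an isomeric triene, in which C3 is a methylene carbon between the vinyl group and C8, and C5 is a methylene end. In both members the new bond H5-C3 forms and H5-C5 breaks. C8-C3 drops to a single bond and C6-C9 drops to a single bond, while C9-C8 rises to a double bond and C5-C6 rises to a double bond. The one group changed is the substituent on C8: isopropoxy, bound through its oxygen, in the isopropoxy member, and ethyl, bound through a methylene carbon, in the ethyl member. On each side it sits directly on C8, an atom whose bonds change, one bond from C3 and three bonds from C5.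

The four reaction energies are electronic energies, computed for the gas phase; the four numbers rest on the structures optimised at B3LYP-D3(BJ)/def2-SVP; two reaction energies within 1.0 kcal/mol of each other are too close to call; otherwise the more negative one is named as the lower; either member's reaction energy is a difference between the reactant and the product, each at its lowest located minimum: right-hand side less left-hand side.

The reaction energies at B3LYP-D3(BJ)/def2-SVP are 4.5 kcal/mol (the isopropoxy member) and 4.3 kcal/mol (the ethyl member): a difference of 0.2 kcal/mol, too close to call.

For the reaction energy at ωB97M-V/def2-TZVP the calculation returns 1.1 kcal/mol for the isopropoxy member and 3.3 kcal/mol for the ethyl member, so that the isopropoxy member lies 2.2 kcal/mol lower.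

Subtracting the isopropoxy member's reaction energy from the ethyl member's gives the energy of a formal exchange: the ethyl member's reaction forwards, the isopropoxy member's backwards.

From B3LYP-D3(BJ)/def2-SVP to ωB97M-V/def2-TZVP, -3.4 kcal/mol is the shift of the isopropoxy member's reaction energy and -1.0 kcal/mol that of the ethyl member's; the difference reads -0.2 kcal/mol at B3LYP-D3(BJ)/def2-SVP and +2.2 kcal/mol at ωB97M-V/def2-TZVP and so changes by 2.4 kcal/mol.

The count for this class covers 243 pairs built from 139 reactions: the median sizes are 1.9 kcal/mol for the shift of a reaction energy and 0.7 kcal/mol for the change of a difference; in eight pairs out of ten the change stays at 1.9 kcal/mol or less; ranking is possible at B3LYP-D3(BJ)/def2-SVP for 143 pairs: at ωB97M-V/def2-TZVP the ranking comes out the same in 106, opposite in none, too close to call in 37; this pair was itself counted for the class.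

Given a further pair from this class, the difference at B3LYP-D3(BJ)/def2-SVP is kept as the estimate at ωB97M-V/def2-TZVP, with 1.9 kcal/mol either way covering eight cases out of ten; of the 143 ranked pairs the ranking survives in 106; for a single reaction energy the median shift is 1.9 kcal/mol: at least twice a difference's 0.7 kcal/mol; agreement between the two settings is counted; the accuracy of either level is a separate matter.

In this pair the difference changes by 2.4 kcal/mol, outside the rule's 1.9 kcal/mol; and a ranking is possible at ωB97M-V/def2-TZVP (the isopropoxy member lower) but not at B3LYP-D3(BJ)/def2-SVP.

How often such an estimate holds was counted on some computed cases of the class; for further cases it may hold less often.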